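Trace the bond changes of the step below along its path and state how high its barrier is.

At the reactant end of the path stands `COC(=O)[c:1]1[n:8][n:3][n:4](COC(C)=O)[n:5]1`. Its ring has five atoms, C1, N8, N3, N4 and N5, joined in that sequence, with N5 bonded back to C1. C1 carries the methyl ester group, and N4 carries the acetoxymethyl group. N8 stands between C1 and N3, and N5 stands between C1 and N4.

The step as drawn is `COC(=O)[c:1]1[n:8][n:3][n:4](COC(C)=O)[n:5]1>>COC(=O)[C:1]#[N+:5][N-:4]COC(C)=O.[N:8]#[N:3]`. The step drawn here, read from left to right, is a loss of dinitrogen from a 2,5-disubstituted tetrazole to a nitrile imine.

Comparing the two sides, two ring bonds break: C1-N8 and N4-N3. Nothing is added from outside: every atom of the two products comes from `COC(=O)[c:1]1[n:8][n:3][n:4](COC(C)=O)[n:5]1`. N8 and N3 leave as `N#N`, with a triple bond between them. C1, N5 and N4 remain in `COC(=O)[C:1]#[N+:5][N-:4]COC(C)=O`, an open chain. There C1 is joined to N5 by a triple bond, N5 bears a formal positive charge and N4 a formal negative charge. The methyl ester group stays on C1 and the acetoxymethyl group stays on N4.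

Conventions come next: barriers are counted from the minimum at the reactant end of the path; unless something else is named they are given in electronic energy, in the gas phase, at B3LYP-D3(BJ)/def2-SVP. The bond orders are of Wiberg's kind, in the IAO basis.

The atoms to watch are N3 and N4 on one side of the ring and C1 and N8 on the other. At 25% of the stretch of the path in which the bonds change the electronic energy at B3LYP-D3(BJ)/def2-SVP in the gas phase is 24.3 kcal/mol above the minimum at the reactant end of the path, with C1-N8 at 1.39 Å (bond order 1.14), N4-N3 at 1.86 Å (0.66).

Do the two ring bonds break together or one after the other? Along the path C1-N8 lags behind N4-N3. N4-N3 is half changed at 27% of the stretch of the path in which the bonds change, while C1-N8 is half changed at 61% of that stretch. The path runs in two stages through a single transition state, with no minimum between them.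

Where does the transition state lie? The transition state comes at 67% of the stretch of the path in which the bonds change.

How high is the barrier there? The calculation gives a barrier of 37.8 kcal/mol in electronic energy above the minimum at the reactant end of the path at B3LYP-D3(BJ)/def2-SVP in the gas phase. Beside it stands a barrier of 45.4 kcal/mol in electronic energy above the minimum at the reactant end of the path at ωB97M-V/def2-TZVP//B3LYP-D3(BJ)/def2-SVP in the gas phase.

How far have the two breaking bonds gone at that saddle point? The two breaking bonds have made 73% of their change in bond order at the transition state, on average: by that measure (under 40% early, over 60% late) it is late; where it lies on the way, in per cent of the stretch, is another measure.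

Past the transition state, the same atoms stay in view, with N3 and N8 as the pair that leaves the ring. At 98% of the stretch of the path in which the bonds change the electronic energy at B3LYP-D3(BJ)/def2-SVP in the gas phase is 27.7 kcal/mol above the minimum at the reactant end of the path, with C1-N8 at 2.36 Å (bond order 0.08), N4-N3 at 2.54 Å (0.06). At 98% of that stretch the path is not yet at its end: the energy there lies 15.0 kcal/mol above the minimum at the product end of the path. For the whole step the calculation finds a reaction energy in electronic energy between the minima at the two ends of the path at B3LYP-D3(BJ)/def2-SVP in the gas phase that comes to 12.7 kcal/mol.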